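The bonds at issue change in this step: `[Rh+2:7]<-1<-2<-3<-4([O:5]C(C)=[O:6])(<-[cH-]5[cH]4[cH]3[cH]2[cH]51)<-[n:4]1c(SCCCCC(=O)N[OH:3])[nH]c(=O)cc1-c1ccc2ccccc2[cH:1]1>>[Rh+2:7]<-1<-2<-3<-4<-5(<-[cH]6[cH-]4[cH]1[cH]3[cH]26)([c:1]1c2c(cccc2)ccc1-c1cc(=O)[nH]c([n:4]15)SCCCCC(=O)N[OH:3])<-[O:5]=C([OH:6])C`. By the drawing, Rh7-C1 and H1-O6 form, and C1-H1 breaks. As drawn, the step is a metalation of an aromatic carbon by rhodium, with the proton passed to a bound carboxylate. Arrows mark ligand atoms that lend electrons to the metal, and neighbouring carbons with arrows are held side-on as one unit. A neural network potential named OrbMol v2 yielded both energies and geometries. The ligands on Rh7 at the start include cyclopentadienyl and acetate, and the ring nitrogen N4 of the pyrimidinone holds the metal as well. At the start C1 touches Rh7, though no bond is drawn. The whole carries a single positive charge, with no counterion. This is a single step of the cycle, from a complex taken as already formed.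

A blind forecast, which had the drawing, the kind of step and a note on the starting form and no number, took Rh7 for a cationic trivalent centre, fairly electrophilic and little shielded by its bare cyclopentadienyl ring, with O6 of the acetate free to act as an internal base. Since C1 already touched Rh7, the forecaster read the start as a pre-organised, agostic-like complex in which much of the cost of bringing the arene to the metal had been paid, and so looked for a moderate barrier. The forecaster added a little for the peri hydrogen beside C1, which was thought to press against the cyclopentadienyl ring and the acetate as the aryl group turned toward the plane of the new metallacycle, and set the thioether chain aside as mostly a spectator. The saddle point was pictured as a concerted, fairly central proton shift, with C1-H1 clearly stretched, H1 partly passed to O6, and Rh7-C1 only slightly longer than a finished metal-aryl bond. For the end, a strong metal-aryl bond and a chelate ring were weighed against the exchange of anionic acetate for neutral acetic acid held through its carbonyl oxygen, and against peri strain, which led the forecaster to a step near thermoneutral, perhaps slightly downhill.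

OrbMol v2 was fitted to ωB97M-V/def2-TZVPD; a small network taught at this level on similar steps corrected its electronic energies. Electronic energies include no zero-point energy, and a hydrogen moves in this step. Barriers count from the starting form, as gas-phase electronic energy. The computation shows a 6.8 kcal/mol barrier and a barrier of 16.4 kcal/mol for the way back. The barrier is that of one starting conformer. The barrier starts from the form with a free carboxylate arm, not from the chelate. For the barrier the guess was 12.5 kcal/mol, 5.7 kcal/mol too high. Counted from the start, the final form is 9.6 kcal/mol lower. For end minus start the forecast was -1.5 kcal/mol, 8.1 kcal/mol too high.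

Rh7-N4 moves from 2.10 Å through 2.08 Å at the transition state to 2.08 Å, and before the step Rh7-O5 is 2.05 Å, at the transition state 2.09 Å, after the step 2.14 Å. At the transition state the angle N4-Rh7-C1 is 78°, after the step 79°, and at the transition state the angle O5-Rh7-C1 comes to 98°. Far along the thioether chain, H3···O6 runs from 1.8 Å before the step to 1.9 Å at the saddle point and to 2.3 Å after the step. At the transition state H1-O6 is 1.35 Å, after the step 0.98 Å, and the angle C1-H1-O6 is 170° in the transition state. Rh7-C1 is 2.42 Å before the step, 2.16 Å at the saddle point and 2.04 Å after the step. For Rh7-C1 at the transition state the forecast came to 2.14 Å, 0.02 Å too short. C1-H1 is 1.09 Å before the step and 1.30 Å at the saddle point. The guess for C1-H1 in the transition structure, 1.35 Å, came out 0.05 Å too long.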